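Groups at the reacting atoms, straight off the drawing: `[CH:9]#[N+:7][CH2-:8].CS/[CH:3]=[CH:2]/C>>CS[C@H:3]1[CH:9]=[N:7][CH2:8][C@@H:2]1C`. As drawn, from left to right, this step is a 1,3-dipolar cycloaddition of a nitrile ylide to an alkene. The ylide is a chain of three heavy atoms: C9 carries one hydrogen and a triple bond to N7, N7 carries the formal positive charge, and C8 is a methylene end with the formal negative charge. The alkene is drawn trans, with a methylthio group on C3, a methyl group on C2 and one hydrogen on each. C9-C3 forms, joining the ylide's one-hydrogen end to the sulfur-bearing carbon. C8-C2 forms, joining the methylene end to the methyl-bearing carbon. C3-C2 drops to a single bond. The carbon-nitrogen triple bond of the ylide appears as a double bond in the product, which carries no formal charges. That product is a five-membered ring of C3, C9, N7, C8 and C2, with stereocentres drawn at C3 and C2. The zero of every barrier is the separated molecules; the barriers told here are electronic energies, all at B3LYP-D3(BJ)/def2-SVP; every structure stays as optimised in the gas phase; a solvent model changes the energy alone. This step has a barrier of 8.7 kcal/mol in the gas phase and one of 10.7 kcal/mol in a conductor-like polarizable continuum model of acetonitrile: the change of medium shifts the barrier by +2.0 kcal/mol. In the class as counted, 166 steps, this change of medium moves the barrier by +1.8 kcal/mol in the median; +0.8 kcal/mol to +2.7 kcal/mol covers eight of ten steps; this step is one of the counted; it lies within that span. As for a further step of this class, the class's rule gives that step's barrier in the conductor-like model of acetonitrile as the one in the gas phase plus 1.8 kcal/mol, the margin being 1.0 kcal/mol, the farthest that the span runs from its median; the margin speaks of the shift alone and leaves open whether the continuum model is right; with 1.0 kcal/mol of margin on 1.8 kcal/mol, eight cases of ten share the sign of the shift, while its size runs from +0.8 kcal/mol to +2.7 kcal/mol. Carried out on this step, the rule gives 8.7 kcal/mol plus 1.8 kcal/mol, that is 10.5 kcal/mol; computed in the conductor-like model of acetonitrile, the barrier is 10.7 kcal/mol, so that 0.2 kcal/mol lies between the two, inside the margin; the barrier in the gas phase, left as it is, lies 2.0 kcal/mol from the value computed in the conductor-like model of acetonitrile.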